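A benzene ring fused to a ring holding one nitrogen and one oxygen forms the core of case A, `CN1C[C@@](CO)(C)Oc2c[c:3](ccc21)[N:2]([C:7]([C:6](=[O:4])O)=[O:1])[CH2:5]c1ccccc1`. The ring nitrogen carries a methyl group, and the ring carbon between the methylene carbon and the ring oxygen carries a methyl group and a hydroxymethyl group. At C3 of the benzene ring stands N2, which also bears a benzyl group through C5 and the carbonyl carbon C7; C7 is bonded in turn to C6, the carbon of a carboxylic acid group. Case B, `[CH2:9]([c:13]1ccc(cc1)C(C)(C)C)[N:12]([c:11]1ccc(cc1)C(=O)NO)[C:10](C)=[O:8]`, has two benzene rings and no fused ring, and its rings are joined through the chain C13-C9, C9-N12, N12-C11. The ring at C13 carries a tert-butyl group opposite the link, and the ring at C11 carries a hydroxamic acid group opposite the link. Each shows a rotation around the bond from carbon to nitrogen of an N-aryl amide. In both drawings the amide nitrogen bears a benzene ring carbon, a benzylic methylene carbon and a carbonyl carbon. The two differ at the carbonyl carbon: C7 holds the acid carbon C6, whereas C10 holds a methyl group. A neural network potential named OrbMol v2 gave both geometries and energies. Every bond stays intact along both paths, and only the groups about each axis change place. Gas-phase electronic energy is meant, measured from the starting form. The calculation yields a climb of 21.5 kcal/mol to the saddle point for case A and a 14.3 kcal/mol barrier for case B. A single starting conformer stands behind each barrier. The path of the oxalyl amide comes first, beginning with the groups about its axis. C5 and C3 of case A trade places: C5 is on the side of O1 in the form it leaves, C3 in the form it reaches. At the saddle point the torsion O1-C7-N2-C5 of case A comes to 68°; it is about 0° in the form it leaves and about -175° in the form it reaches. The torsion O1-C7-N2-C3 of case A is about -170° in the form it leaves, -69° in the transition state and about 0° in the form it reaches. At the saddle point C5 and C3 of case A straddle the carbonyl plane and lean toward O1. The nitrogen and its bonds come next. At the saddle point C7-N2 of case A comes to 1.42 Å; it is 1.35 Å in the form it leaves and 1.35 Å in the form it reaches. The sum of the three bond angles at N2 of case A reads about 345° in the transition structure, against 358° in the form it leaves and 360° in the form it reaches. The carbonyl group and its acid neighbour complete the picture. C7-O1 of case A goes from 1.21 Å in the form it leaves to 1.20 Å in the transition state and to 1.21 Å in the form it reaches. C7-C6 of case A reads 1.52 Å in the transition structure, against 1.53 Å in the form it leaves and 1.53 Å in the form it reaches. The departure from flat about C7-C6 of case A reads about 85° in the transition structure, against about 65° in the form it leaves and about 65° in the form it reaches. The end of case A lies 3.1 kcal/mol above the start, and that leaves 18.4 kcal/mol for the reverse step of case A. OrbMol v2 stands in for ωB97M-V with def2-TZVPD. The acetyl amide passes through the same sequence of forms. In the form it leaves C9 of case B stands on the side of O8, and in the form it reaches C11 does. At the transition state C10-N12 of case B comes to 1.44 Å; it is 1.37 Å in the form it leaves and 1.39 Å in the form it reaches. C9-C13 of case B turns as well on the way, and the group joined through N12-C11 of case B turns as well. Counted from the start, the final form of case B is 1.5 kcal/mol higher. Each molecule has a single located transition state here, and more may exist. The comparison rests on these two saddle points. From case B to case A the barrier goes up by 7.2 kcal/mol. Beside C6 and the methyl group on C10 stand the fused ring of case A and the tert-butyl and hydroxamic acid groups of case B. The molecules differ in more than the groups next to the axis.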